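A: Take the groups as drawn in `CCO[CH2:1][C:8][Cl:7]>>CCO/[CH:1]=[CH:8]\[Cl:7]`. C8 has two neighbours, Cl7 and C1, and carries no hydrogen at the start. Next door, C1 holds the ethoxy group through its oxygen, along with H1 and one other hydrogen.

B: And on the right-hand side?

A: C8 now bears the former H1 beside Cl7, while C1 keeps the ethoxy group and its other hydrogen. H1-C8 forms and H1-C1 breaks. C1-C8 rises to a double bond.

A: As drawn, from left to right, this step is a 1,2-shift of hydrogen in a singlet carbene.

B: That leaves several questions open. How long are the two bonds to H1 at the saddle point? How far has each one come? Where does the saddle point lie between the two ends? And which way does charge go on the two carbons?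

A: Begin with the two ends of the path. The optimised reactant has H1-C1 measuring 1.12 Å at the reactant end of the path, and the optimised product has H1-C8 measuring 1.09 Å at the product end of the path.

B: And between those two structures?

A: The saddle point shows H1-C8 at 1.48 Å and H1-C1 at 1.24 Å at the transition state.

B: Those are distances. What about the bonding itself?

A: The charges are IAO charges and the bond orders are of Wiberg's kind, in the IAO basis, at B3LYP-D3(BJ)/def2-SVP. At the saddle point we have an H1-C8 bond order of 0.32 at the transition state and an H1-C1 bond order of 0.58. H1-C8 has covered 30% of the way to its product bond order, and H1-C1 has covered 34% of the way to its product bond order.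

B: Does either of the two bonds to H1 stand out?

A: H1-C1 and H1-C8 are about equally far along at the transition state. The calculation assigns a synchronicity of 0.95 at the transition state.

B: Where does that place the saddle point, and does anything lie between it and the ends?

A: The transition state is early, and the path has a single stage.

B: What about the bonds between the heavy atoms?

A: The same structure carries a C1-C8 bond order of 1.32 at the transition state and a C8-Cl7 bond order of 1.15.

B: Now the charges on the two carbons that H1 connects.

A: On the carbon that H1 leaves, the computed values are -0.06 e on C1 at the reactant end of the path and 0.01 e on C1 at the transition state. On the carbon that receives it, they are -0.18 e on C8 at the reactant end of the path and -0.26 e on C8 at the transition state.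

B: Now the energies. How high is the barrier?

A: What follows is electronic energy at PBE0-D3(BJ)/def2-TZVP on geometries from B3LYP-D3(BJ)/def2-SVP in the gas phase wherever nothing else is named, with each barrier counted from the minimum at the reactant end of the path. The step has a barrier of 2.9 kcal/mol in electronic energy above the minimum at the reactant end of the path at PBE0-D3(BJ)/def2-TZVP//B3LYP-D3(BJ)/def2-SVP in the gas phase.

B: And with a polar medium around the molecule?

A: Going from the gas phase to the SMD (solvation model based on density) continuum model of acetonitrile at B3LYP-D3(BJ)/def2-SVP, in electronic energy, lowers the barrier, counted from the reactant at its lowest located minimum, by 3.0 kcal/mol.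

B: Where does the step end?

A: It ends in `CCO/C=C\Cl`, with a reaction energy in electronic energy between the minima at the two ends of the path at PBE0-D3(BJ)/def2-TZVP//B3LYP-D3(BJ)/def2-SVP in the gas phase that comes to -62.8 kcal/mol.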